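The trifluoromethyl member is drawn as `CC[C:1](=[O:4])/[C:6](C(F)(F)F)=[C:3](/C)[O:7][C:2](C)=O>>CC/[C:1]([O:4][C:2](C)=O)=[C:6](\C(F)(F)F)[C:3](C)=[O:7]`, and the fluoro member as `CC[C:1](=[O:4])/[C:6](F)=[C:3](/C)[O:7][C:2](C)=O>>CC/[C:1]([O:4][C:2](C)=O)=[C:6](\F)[C:3](C)=[O:7]`. Read from left to right, both reactions drawn here are of one class: each is a 1,5-shift of an acyl group between the two oxygens of an enol ester of a 1,3-dicarbonyl compound.

The single change between the two structures is the group on C6: a trifluoromethyl group in the trifluoromethyl member, a fluorine atom in the fluoro member. Everything else in the two reactants is the same. Each has a three-carbon chain running C1, C6, C3. C1 is a ketone carbon that carries an ethyl group and the carbonyl oxygen O4. C3 carries a methyl group and O7, and it is double-bonded to C6. O7 bears an acetyl group, whose carbonyl carbon is C2.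

In both members the acetyl group changes oxygens: the O4-C2 bond forms and the O7-C2 bond breaks. Along the chain, C1-C6 rises to a double bond, C6-C3 drops to a single bond, C3-O7 rises to a double bond and O4-C1 drops to a single bond. The varied group stands on C6, an atom that is part of neither O4-C2 nor O7-C2. C6 is bonded to C1 and C3, the two carbons that carry O4 and O7. Each product is an enol ester again, with the acetyl group now on O4, the ethyl-bearing C1 double-bonded to C6, and C3 a methyl ketone carbon with O7 as its carbonyl oxygen.

The level B3LYP-D3(BJ)/def2-SVP and the gas phase apply to every barrier here; gaps of 1.0 kcal/mol or less are left uncalled; the geometries come from B3LYP-D3(BJ)/def2-SVP for both kinds of energy, the harmonic frequencies from the same level; the zero of both barriers is the reactant at its lowest located minimum; 298.15 K and 1 atm, ideal gas, are the conditions of the free energies. The trifluoromethyl member comes to a barrier of 10.1 kcal/mol in electronic energy, the fluoro member to one of 15.8 kcal/mol; the gap is 5.7 kcal/mol, and the lower barrier is the trifluoromethyl member's. In free energy one finds a barrier of 11.6 kcal/mol for the trifluoromethyl member and of 16.0 kcal/mol for the fluoro member; between the two lies a gap of 4.4 kcal/mol, the trifluoromethyl member being the lower. The change from electronic energy to free energy moves the trifluoromethyl member's barrier by +1.5 kcal/mol and the fluoro member's by +0.2 kcal/mol: the gap (the fluoro member's barrier less the trifluoromethyl member's) goes from +5.7 kcal/mol to +4.4 kcal/mol and so moves by 1.3 kcal/mol. Among 311 counted pairs that 235 reactions of the class form, the same change of the kind of energy moves a barrier by 0.6 kcal/mol in the median and a pair's gap by 0.4 kcal/mol, sizes without sign; eight of ten gaps move by 0.7 kcal/mol or less; among the 175 pairs with a called gap in electronic energy the order is the same in free energy for 148, the other way round for none and too close to call for 27; this pair is among those counted. When a further pair of the class is taken up, the estimate of the gap in free energy is the gap in electronic energy, to within 0.7 kcal/mol in eight cases of ten; the barriers themselves move somewhat further: 0.6 kcal/mol in the median against 0.4 kcal/mol, less than twice as far; how true the harmonic treatment is lies outside these numbers. With 1.3 kcal/mol, the move of this pair's gap lies beyond the allowance of 0.7 kcal/mol; and the order stands: the lower barrier is the trifluoromethyl member's in electronic energy and in free energy.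

How often such an estimate holds was counted on some computed cases of the class; for further cases it may hold less often.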